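At the reactant end of the path no bond has changed yet, and the step reads as drawn: `O=C(C(F)(F)F)[C:4]#[N+:2][S-:6].FC(F)(F)Oc1ccc([C:3]#[N:9])cc1>>O=C(C(F)(F)F)[c:4]1[n:2][s:6][c:3](-c2ccc(OC(F)(F)F)cc2)[n:9]1`. As drawn, from left to right, this step is a 1,3-dipolar cycloaddition of a nitrile sulfide to a nitrile.

One molecule, `O=C(C(F)(F)F)[C:4]#[N+:2][S-:6]`, is a short chain. The trifluoroacetyl group stands on C4, C4 is triply bonded to N2, and N2 is bonded to S6. N2 carries the formal positive charge and S6 the formal negative one. The other molecule, `FC(F)(F)Oc1ccc([C:3]#[N:9])cc1`, is a benzene ring with two groups in para positions: a trifluoromethoxy group, and a cyano group in which C3 is triply bonded to N9.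

Now read the other side of the arrow. The product, `O=C(C(F)(F)F)[c:4]1[n:2][s:6][c:3](-c2ccc(OC(F)(F)F)cc2)[n:9]1`, has C4 bonded to N9 and S6 bonded to C3. Two bonds form, C4-N9 and S6-C3. N2 stays between C4 and S6, and N9 stays on C3. The product has a five-membered ring of two carbons, two nitrogens and one sulfur. C4 keeps the trifluoroacetyl group, C3 keeps the benzene ring, and the drawn product carries no formal charges.

Three things stay open in the drawing: the height of the barrier, the place of the transition state on the path, and how the new bonds look along it. Two terms come in here. Unless something else is named, an energy here is an electronic energy at B3LYP-D3(BJ)/def2-SVP in the gas phase, and a barrier is counted from the complex of the two partners. By bond order is meant the Wiberg bond order in the IAO basis, by charge the IAO charge.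

The atoms to watch on this stretch are C4 and N9, and S6 and C3. At 26% of the stretch of the path in which the bonds change the electronic energy at B3LYP-D3(BJ)/def2-SVP in the gas phase is 12.5 kcal/mol above the complex of the two partners, with C4-N9 at 2.00 Å (bond order 0.32), S6-C3 at 2.89 Å (0.16).

Where does the transition state lie? The transition state lies at 27% of the stretch of the path in which the bonds change.

How high does it stand? The transition state carries a 12.4 kcal/mol barrier in electronic energy above the complex of the two partners at B3LYP-D3(BJ)/def2-SVP in the gas phase. Beside it stands a 15.0 kcal/mol barrier in electronic energy above the complex of the two partners at ωB97M-V/def2-TZVP//B3LYP-D3(BJ)/def2-SVP in the gas phase.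

And what does the state of the bonds say of it? Judged by how far the bond changes have come at the transition state, 20% on average (under 40% early, over 60% late), the transition state is early; the per cent of the stretch says where it lies on the way, which is another measure. The path runs in one stage.

What do the atoms C4 and N9, and S6 and C3, look like towards the close of the stretch? At 99% of the stretch of the path in which the bonds change the electronic energy at B3LYP-D3(BJ)/def2-SVP in the gas phase is 36.0 kcal/mol below the complex of the two partners, with C4-N9 at 1.38 Å (bond order 1.22), S6-C3 at 1.88 Å (1.05). At 99% of that stretch the path is not yet at its end: the energy there lies 10.3 kcal/mol above the minimum at the product end of the path. The calculation gives a -46.3 kcal/mol reaction energy in electronic energy between the minima at the two ends of the path at B3LYP-D3(BJ)/def2-SVP in the gas phase. B3LYP-D3(BJ)/def2-SVP puts this step's reaction energy too high: on the same geometries ωB97M-V/def2-TZVP gives -55.3 kcal/mol.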